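In `O=c1o[cH:4][cH:5][cH:2][c:7]1F.C[C:3]#[C:8]C=O>>C[C:3]1=[C:8](C=O)[C@:7]2(F)C(=O)O[C@H:4]1[CH:5]=[CH:2]2`, the reacting carbon C7 carries the fluorine and is bonded to the ring carbonyl carbon, while the reacting carbon C4 is bonded to the ring oxygen. On the other partner, C8 carries the aldehyde group and C3 carries the methyl group. C7-C8 and C4-C3 are the two new bonds, and C2-C5 rises to a double bond in the product, while C3-C8 drops from a triple to a double bond and C2-C7 and C4-C5 become single bonds. The step drawn here, read from left to right, is a Diels-Alder reaction of a 2-pyrone with an alkyne.

From the structures one would expect the ring oxygen to make the pyrone a modestly electron-rich diene. The aldehyde on C8 should lower the empty orbital of the alkyne and make it a willing partner. The forecaster reasoned that the stiff triple bond must bend and that the fluorine on C7 would add resistance at that end. The forecaster argued that the pyrone ring would give up stabilisation on reacting and that this would raise the barrier. The forecaster judged that two pi bonds turning into two sigma bonds would release energy strongly. It expected the lost ring stabilisation and the new bicyclic bridge to take back some of that gain, so the step should still end clearly below its start.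

What follows is electronic energy at ωB97M-V/def2-TZVP on geometries from B3LYP-D3(BJ)/def2-SVP in the gas phase wherever nothing else is named, with each barrier counted from the separated molecules. The calculation finds a 21.0 kcal/mol barrier in electronic energy above the separated molecules at ωB97M-V/def2-TZVP//B3LYP-D3(BJ)/def2-SVP in the gas phase. The blind forecast of 23.0 kcal/mol for the barrier in electronic energy above the separated molecules at ωB97M-V/def2-TZVP//B3LYP-D3(BJ)/def2-SVP in the gas phase was 2.0 kcal/mol too high, which counts as a hit.

The same saddle point can be quoted in other kinds of energy. The first entry on that ladder is a 21.9 kcal/mol barrier in electronic energy with zero-point energy above the separated molecules at ωB97M-V/def2-TZVP//B3LYP-D3(BJ)/def2-SVP in the gas phase. Enthalpy comes next, with a 21.3 kcal/mol barrier in enthalpy above the separated molecules at ωB97M-V/def2-TZVP//B3LYP-D3(BJ)/def2-SVP in the gas phase. The free energy then appears as a 35.5 kcal/mol barrier in free energy (harmonic, 1 atm) above the separated molecules at ωB97M-V/def2-TZVP//B3LYP-D3(BJ)/def2-SVP in the gas phase. Treating the low modes after Grimme yields a 35.7 kcal/mol barrier in free energy (low modes after Grimme, 1 atm) above the separated molecules at ωB97M-V/def2-TZVP//B3LYP-D3(BJ)/def2-SVP in the gas phase.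

A free energy for dissolved molecules refers to a standard state of unit molar concentration, with each species counted at a fixed concentration and not at a fixed pressure. Referred to that state, the step has a 33.6 kcal/mol barrier in free energy (harmonic, 1 M) above the separated molecules at ωB97M-V/def2-TZVP//B3LYP-D3(BJ)/def2-SVP in the gas phase. The low-mode treatment in the same state yields a 33.8 kcal/mol barrier in free energy (low modes after Grimme, 1 M) above the separated molecules at ωB97M-V/def2-TZVP//B3LYP-D3(BJ)/def2-SVP in the gas phase.

All of these values start from the separated molecules. The two partners also form a complex, and that minimum is a starting point of its own. Counted from there, the step shows a 25.9 kcal/mol barrier in electronic energy above the complex of the two partners at ωB97M-V/def2-TZVP//B3LYP-D3(BJ)/def2-SVP in the gas phase. The corresponding free-energy count gives a 29.2 kcal/mol barrier in free energy (harmonic, 1 M) above the complex of the two partners at ωB97M-V/def2-TZVP//B3LYP-D3(BJ)/def2-SVP in the gas phase.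

The step leads to the bridged product. The two sides show a reaction energy of -41.2 kcal/mol in electronic energy between the separate, relaxed molecules of the two sides at ωB97M-V/def2-TZVP//B3LYP-D3(BJ)/def2-SVP in the gas phase. The blind forecast of -20.0 kcal/mol for the reaction energy in electronic energy between the separate, relaxed molecules of the two sides at ωB97M-V/def2-TZVP//B3LYP-D3(BJ)/def2-SVP in the gas phase was 21.2 kcal/mol too high. The path has a reaction energy of -36.3 kcal/mol in electronic energy between the minima at the two ends of the path at ωB97M-V/def2-TZVP//B3LYP-D3(BJ)/def2-SVP in the gas phase. The geometry level gives a reaction energy of -32.4 kcal/mol in electronic energy between the minima at the two ends of the path at B3LYP-D3(BJ)/def2-SVP in the gas phase.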